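What the forecaster could see was limited to the structures, the list of bonds that change, the level of theory, the medium and the question asked. No number of the calculation was open to it, neither an energy nor a distance nor a charge. The reaction as drawn is `O=[CH:7][C@@H:3]1NC[C@@H:5]1[OH:8]>>C1N[CH:3]=[CH:5]1.O=[CH:7][OH:8]`.

On the left stands a four-membered ring of C3, C5, a methylene carbon and a nitrogen. C3 carries a formyl group, whose carbon is C7, and the neighbouring ring carbon C5 carries a hydroxyl group, whose oxygen is O8. On the right the four-membered ring is still present, now with a double bond between C3 and C5, and beside it stands formic acid, in which O8 is bonded to C7. Reading across the arrow, C3-C7 breaks, O8-C5 breaks, O8-C7 forms, and C5-C3 rises to a double bond. No bond to hydrogen stands on that list.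

The forecaster pictured one cyclic reorganisation, with the formyl group passing from carbon to oxygen as the ring expelled the acid. It reasoned that the hydroxyl oxygen would need to attack C7 and leave C5 at once. Nothing like a low-lying hydrogen shift would be there to soften this motion. The forecaster thought that two strong sigma bonds would have to be largely broken before the new bonds were well formed. It assumed that little compensation would come from the ring, since a four-membered ring would remain in the product. The forecaster reasoned that the carbonyl conjugation of the acid would do little for the barrier. The forecaster concluded that these costs would set the size of the barrier.

For the transition state the forecaster expected both breaking bonds to be stretched. It reasoned that the carbon-carbon bond would stretch somewhat more than the carbon-oxygen bond, since it should be the harder one to cleave. The forecaster concluded that the transition state would be central.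

Energies come next, and the convention for them needs stating. Barriers are counted from the minimum at the reactant end of the path; unless something else is named they are given in electronic energy, in the gas phase, at ωB97M-V/def2-TZVP//B3LYP-D3(BJ)/def2-SVP. The path runs in one stage. Across the whole step the calculation finds a reaction energy of 7.1 kcal/mol in electronic energy between the minima at the two ends of the path at ωB97M-V/def2-TZVP//B3LYP-D3(BJ)/def2-SVP in the gas phase. The climb to the saddle point comes out as a 64.5 kcal/mol barrier in electronic energy above the minimum at the reactant end of the path at ωB97M-V/def2-TZVP//B3LYP-D3(BJ)/def2-SVP in the gas phase. The blind forecast of 55.0 kcal/mol for the barrier in electronic energy above the minimum at the reactant end of the path at ωB97M-V/def2-TZVP//B3LYP-D3(BJ)/def2-SVP in the gas phase was 9.5 kcal/mol too low.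

Geometry is the next question. The bond from the ring to the formyl carbon has a C3-C7 distance of 1.51 Å at the reactant end of the path, and the optimised saddle point has a C3-C7 distance of 1.79 Å at the transition state. The forecast of 2.15 Å for C3-C7 was 0.36 Å too long. The second breaking bond starts from an O8-C5 distance of 1.39 Å at the reactant end of the path, and the computed transition structure shows an O8-C5 distance of 2.02 Å at the transition state. As to this carbon-oxygen bond, the forecast of 2.05 Å for O8-C5 was 0.03 Å too long, which counts as a hit. The guess that the carbon-carbon bond would stretch more than the carbon-oxygen bond does not hold. The new bond between the oxygen and the formyl carbon stands at an O8-C7 distance of 1.58 Å, and the path ends with an O8-C7 distance of 1.34 Å at the product end of the path.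

How far each bond has come needs a measure beyond distance. By bond order is meant the Wiberg bond order in the IAO basis, by charge the IAO charge, at B3LYP-D3(BJ)/def2-SVP. The saddle point carries O8-C7 with a bond order of 0.69 at the transition state, C3-C7 with a bond order of 0.58 and O8-C5 with a bond order of 0.31. Alongside these stands C5-C3 with a bond order of 1.22.

The charges can be read atom by atom. At the formyl carbon the calculation has C7 with a charge of 0.25 e at the reactant end of the path, and then C7 with a charge of 0.32 e at the transition state. At the oxygen that changes partners it has O8 with a charge of -0.51 e at the reactant end of the path, and then O8 with a charge of -0.54 e at the transition state. The ring carbon that loses the oxygen has C5 with a charge of 0.11 e at the reactant end of the path, and then C5 with a charge of 0.06 e at the transition state.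

Progress along each bond can now be stated directly. O8-C7 has made 61% of its change in bond order, and C3-C7 has made 41% of its change in bond order. O8-C5 has made 69% of its change in bond order. At the transition state, O8-C7 is further along than C3-C7, and O8-C5 is further along than C3-C7 at the transition state. The guess that both sigma bonds would be largely broken before the new bonds were well formed does not hold for C3-C7. Along the path O8-C7 and O8-C5 change together. The three forming and breaking bonds have made 57% of their change in bond order on average at the transition state. On the look of the saddle point, the blind forecast that the transition state would be central holds: the saddle point is central.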